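Notes to self, this step only. Start with the groups. In `c1csc([C:5]#[N+:8][O-:4])c1` a thiophene ring sits on C5, and C5 is bonded to N8, which carries O4. In `F[CH:1]=[CH2:6]` the fluorine sits on C1, and C6 is a plain methylene end. The whole step as drawn: `c1csc([C:5]#[N+:8][O-:4])c1.F[CH:1]=[CH2:6]>>F[C@H:1]1[C:5](c2cccs2)=[N:8][O:4][CH2:6]1`.

Reading the two sides, C5-C1 forms and O4-C6 forms, so two new bonds join the partners, and C1-C6 drops to a single bond while C5-N8 drops from a triple to a double bond. The product ring counts five atoms: C1, C5, N8, O4 and C6. The fluorine-bearing C1 ends up bonded to C5, which keeps the thiophene ring. The step drawn here, read from left to right, is a 1,3-dipolar cycloaddition of a nitrile oxide to an alkene.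

The saddle point and the minima on both sides were optimised at B3LYP-D3(BJ)/def2-SVP, and every other level here is a single point on those structures. Open questions: how high is the barrier at the geometry's own level, what is the reaction energy there, and how far does each number differ from level to level?

For the energies, unless something else is named, barriers are counted from the separated molecules and given in electronic energy, in the gas phase, at B3LYP-D3(BJ)/def2-SVP. The calculation gives an 11.3 kcal/mol barrier above the separated molecules, in electronic energy at B3LYP-D3(BJ)/def2-SVP in the gas phase. Across the whole step it finds a reaction energy that comes to -41.7 kcal/mol between the separate, relaxed molecules of the two sides, in electronic energy at B3LYP-D3(BJ)/def2-SVP in the gas phase.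

What about the next level? Taking PBE0-D3(BJ)/def2-SVP on the same structures, the saddle point comes out at an 11.7 kcal/mol barrier above the separated molecules, in electronic energy at PBE0-D3(BJ)/def2-SVP//B3LYP-D3(BJ)/def2-SVP in the gas phase. The two sides are separated by a reaction energy that comes to -47.8 kcal/mol between the separate, relaxed molecules of the two sides, in electronic energy at PBE0-D3(BJ)/def2-SVP//B3LYP-D3(BJ)/def2-SVP in the gas phase. Against the starting level, going from B3LYP-D3(BJ)/def2-SVP to PBE0-D3(BJ)/def2-SVP//B3LYP-D3(BJ)/def2-SVP, in electronic energy in the gas phase, moves the barrier, counted from the separated molecules, by 0.4 kcal/mol: the two values count as about the same.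

Now PBE0-D3(BJ)/def2-TZVP, with its other basis set. Here the computed value is a 13.6 kcal/mol barrier above the separated molecules, in electronic energy at PBE0-D3(BJ)/def2-TZVP//B3LYP-D3(BJ)/def2-SVP in the gas phase, beside a reaction energy that comes to -46.2 kcal/mol between the separate, relaxed molecules of the two sides, in electronic energy at PBE0-D3(BJ)/def2-TZVP//B3LYP-D3(BJ)/def2-SVP in the gas phase. Note the shift: going from B3LYP-D3(BJ)/def2-SVP to PBE0-D3(BJ)/def2-TZVP//B3LYP-D3(BJ)/def2-SVP, in electronic energy in the gas phase, raises the barrier, counted from the separated molecules, by 2.3 kcal/mol.

On to ωB97X-D/def2-SVP. This single point yields a 15.4 kcal/mol barrier above the separated molecules, in electronic energy at ωB97X-D/def2-SVP//B3LYP-D3(BJ)/def2-SVP in the gas phase, along with a reaction energy that comes to -47.6 kcal/mol between the separate, relaxed molecules of the two sides, in electronic energy at ωB97X-D/def2-SVP//B3LYP-D3(BJ)/def2-SVP in the gas phase. For the record, going from B3LYP-D3(BJ)/def2-SVP to ωB97X-D/def2-SVP//B3LYP-D3(BJ)/def2-SVP, in electronic energy in the gas phase, raises the barrier, counted from the separated molecules, by 4.1 kcal/mol.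

Its partner level has a 16.5 kcal/mol barrier above the separated molecules, in electronic energy at ωB97X-D/6-311+G(d,p)//B3LYP-D3(BJ)/def2-SVP in the gas phase and a reaction energy that comes to -45.6 kcal/mol between the separate, relaxed molecules of the two sides, in electronic energy at ωB97X-D/6-311+G(d,p)//B3LYP-D3(BJ)/def2-SVP in the gas phase. Written as a shift, going from B3LYP-D3(BJ)/def2-SVP to ωB97X-D/6-311+G(d,p)//B3LYP-D3(BJ)/def2-SVP, in electronic energy in the gas phase, raises the barrier, counted from the separated molecules, by 5.2 kcal/mol.

That leaves one more level on these structures. The single point there has a 16.7 kcal/mol barrier above the separated molecules, in electronic energy at M06-2X/6-311+G(d,p)//B3LYP-D3(BJ)/def2-SVP in the gas phase, and for the overall step a reaction energy that comes to -47.3 kcal/mol between the separate, relaxed molecules of the two sides, in electronic energy at M06-2X/6-311+G(d,p)//B3LYP-D3(BJ)/def2-SVP in the gas phase. As the final entry in these notes, going from B3LYP-D3(BJ)/def2-SVP to M06-2X/6-311+G(d,p)//B3LYP-D3(BJ)/def2-SVP, in electronic energy in the gas phase, raises the barrier, counted from the separated molecules, by 5.4 kcal/mol.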